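Notes to self: the ring to hold in mind is the one of five reacting atoms at the saddle point of `c1ccc([N+:9](=[CH2:7])[O-:1])cc1.c1csc([C:3]#[CH:4])c1>>c1ccc([N:9]2[CH2:7][CH:4]=[C:3](c3cccs3)[O:1]2)cc1`. As drawn, from left to right, this step is a 1,3-dipolar cycloaddition of a nitrone to an alkyne.

Reading the drawing: in the nitrone `[CH2:7]=[N+:9]([O-:1])c1ccccc1`, C7 is double-bonded to N9, and N9 carries O1 and a phenyl ring. In the alkyne `[CH:4]#[C:3]c1cccs1`, C3 bears the thiophene ring, C4 bears a hydrogen, and the two carbons share a triple bond. Two bonds form: C7-C4 and O1-C3. C7-N9 drops to a single bond. C4-C3 is drawn triple on the left and double on the right. In the product `[CH:4]1=[C:3](c2cccs2)[O:1][N:9](c2ccccc2)[CH2:7]1`, O1, N9, C7, C4 and C3 make up a five-membered ring, with the phenyl ring still on N9 and the thiophene ring still on C3.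

The saddle point and the minima on both sides were optimised at B3LYP-D3(BJ)/def2-SVP in gas phase, and every other level here is a single-point energy on those geometries. How high is the barrier to closing this ring? How far does that number differ from level to level while the geometries stay as they are?

Convention for these notes: unless the sentence names something else, read every energy as electronic energy at B3LYP-D3(BJ)/def2-SVP in the gas phase and every barrier as measured from the separated molecules. Start with the level of the optimisation, where the calculation finds a barrier that comes to 3.8 kcal/mol in electronic energy above the separated molecules at B3LYP-D3(BJ)/def2-SVP in the gas phase. The next single point brings a barrier that comes to 10.4 kcal/mol in electronic energy above the separated molecules at B3LYP/6-31G(d)//B3LYP-D3(BJ)/def2-SVP in the gas phase. Its partner with the same basis set carries a barrier that comes to 3.1 kcal/mol in electronic energy above the separated molecules at B3LYP-D3(BJ)/6-31G(d)//B3LYP-D3(BJ)/def2-SVP in the gas phase. Of the remaining pair of levels, the first has a barrier that comes to 10.4 kcal/mol in electronic energy above the separated molecules at ωB97M-V/def2-TZVP//B3LYP-D3(BJ)/def2-SVP in the gas phase. The second comes out with a barrier that comes to 11.6 kcal/mol in electronic energy above the separated molecules at ωB97X-D/def2-TZVP//B3LYP-D3(BJ)/def2-SVP in the gas phase.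

Now the two ends of the step: where does the product side stand against the reactant side? The level of the optimisation has a reaction energy that comes to -54.8 kcal/mol in electronic energy between the separate, relaxed molecules of the two sides at B3LYP-D3(BJ)/def2-SVP in the gas phase. The next single point yields a reaction energy that comes to -49.0 kcal/mol in electronic energy between the separate, relaxed molecules of the two sides at B3LYP/6-31G(d)//B3LYP-D3(BJ)/def2-SVP in the gas phase. Its partner carries a reaction energy that comes to -54.8 kcal/mol in electronic energy between the separate, relaxed molecules of the two sides at B3LYP-D3(BJ)/6-31G(d)//B3LYP-D3(BJ)/def2-SVP in the gas phase. For the remaining pair, the calculation has a reaction energy that comes to -54.1 kcal/mol in electronic energy between the separate, relaxed molecules of the two sides at ωB97M-V/def2-TZVP//B3LYP-D3(BJ)/def2-SVP in the gas phase. The last entry reads as a reaction energy that comes to -52.4 kcal/mol in electronic energy between the separate, relaxed molecules of the two sides at ωB97X-D/def2-TZVP//B3LYP-D3(BJ)/def2-SVP in the gas phase.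

Back to the barrier, with each single point set against the level of the optimisation, in the same order. Entry one: in electronic energy in the gas phase, the change from B3LYP-D3(BJ)/def2-SVP to B3LYP/6-31G(d)//B3LYP-D3(BJ)/def2-SVP raises the barrier, counted from the separated molecules, by 6.6 kcal/mol. Entry two: in electronic energy in the gas phase, the change from B3LYP-D3(BJ)/def2-SVP to B3LYP-D3(BJ)/6-31G(d)//B3LYP-D3(BJ)/def2-SVP moves the barrier, counted from the separated molecules, by 0.7 kcal/mol: the two values count as about the same. Entry three: in electronic energy in the gas phase, the change from B3LYP-D3(BJ)/def2-SVP to ωB97M-V/def2-TZVP//B3LYP-D3(BJ)/def2-SVP raises the barrier, counted from the separated molecules, by 6.6 kcal/mol. Entry four: in electronic energy in the gas phase, the change from B3LYP-D3(BJ)/def2-SVP to ωB97X-D/def2-TZVP//B3LYP-D3(BJ)/def2-SVP raises the barrier, counted from the separated molecules, by 7.8 kcal/mol.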